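The bonds to be made and broken carry their atom labels in the reaction as drawn: `C[CH:10]=[CH2:9].FC(F)(F)[C:6](=[O:4])[O:3][OH:5]>>C[C@@H:10]1[CH2:9][O:5]1.FC(F)(F)[C:6]([OH:4])=[O:3]`. As drawn, from left to right, this step is an epoxidation of an alkene by a peracid (the Prilezhaev reaction). Three bonds have to form, C9-O5, C10-O5 and H5-O4, and two have to break, O5-H5 and O5-O3. The alkene is propene. Its double bond joins C9, a methylene end bearing two hydrogens, to C10, which bears one hydrogen and the methyl group. The peracid is trifluoroperoxyacetic acid. Its carbon C6 bears the trifluoromethyl group, a double bond to O4 and a single bond to O3. O3 is joined in turn to O5, and O5 carries H5, the one hydrogen of the peroxy end. O5 is the oxygen that passes to the alkene: its bonds to O3 and H5 break, and it becomes bonded to C9 and C10. H5 passes to O4, on the same molecule. On the acid side, C6-O4 drops to a single bond and O3-C6 rises to a double bond, which makes O4 the hydroxyl oxygen and O3 the carbonyl oxygen of trifluoroacetic acid. On the alkene side, C9-C10 drops to a single bond. New in the other product is a three-membered ring of C9, C10 and O5, and C10, still bearing the methyl group, is drawn as a stereocentre. Barriers from the separated molecules, in electronic energy, in the gas phase, on geometries optimised at B3LYP-D3(BJ)/def2-SVP. 21.2 kcal/mol at M06-2X/def2-TZVP, 17.4 kcal/mol at ωB97M-V/def2-TZVP: this step's barrier moves by -3.8 kcal/mol between the two. In its class, 176 steps computed alike, the same change comes to -3.9 kcal/mol in the median and to between -4.4 kcal/mol and -3.1 kcal/mol in eight of ten: this step lies inside that span. Add the class's median to a barrier at M06-2X/def2-TZVP: in eight of ten or more of these steps the sum lay within 0.8 kcal/mol of the barrier at ωB97M-V/def2-TZVP; on a next step of the class allow for as much. On this step itself 21.2 kcal/mol with the median added gives 17.3 kcal/mol, 0.1 kcal/mol from the 17.4 kcal/mol at ωB97M-V/def2-TZVP: within that allowance; without the median added the miss is 3.8 kcal/mol; this step is one of the 176 steps counted.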